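`O[CH:9]=[O:1].C=[C:6]=[C:7](C)C`

Study note: formic acid plus a dimethyl allene. Reading the drawing at the reacting atoms: C9 bears a hydroxyl group and one hydrogen beside its double bond to O1, C7 bears two methyl groups, and C6 is the central allene carbon, with a terminal methylene on its other side. The reaction as drawn: `O[CH:9]=[O:1].C=[C:6]=[C:7](C)C>>C=[C:6]1[O:1][CH:9](O)[C:7]1(C)C`. In this step, as in every member of its class, a carbon-carbon bond forms, a carbon-oxygen bond forms, a carbon-carbon double bond becomes a single bond and a carbon-oxygen double bond becomes a single bond; the members are steps that start from two molecules, all from a public data set and recomputed here. Membership goes by the changing bonds and by which of them share an atom, not by what else the molecules bear; the largest member has 10 non-hydrogen atoms.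

Of the two double bonds in `C=[C:6]=[C:7](C)C`, the reacting one lies between C6 and C7, and in `[O:1]=[CH:9]O` the reacting one lies between C9 and O1. The acid's carbon goes to the dimethyl end of the allene: C7-C9 is a new bond. The acid's carbonyl oxygen goes to the central allene carbon: C6-O1 is a new bond. C7-C6 drops to a single bond, and C9-O1 drops to a single bond. At the saddle point the reacting atoms form a ring of four atoms.

The product is an oxetane, a four-membered ring of O1, C9, C7 and C6. C9 now bears O1, C7, the hydroxyl group and a hydrogen. C7 is a quaternary carbon with its two methyl groups, and C6 carries the methylene as a double bond outside the ring.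

Electronic energies in the gas phase, barriers from the separated molecules; both levels on geometries from B3LYP-D3(BJ)/def2-SVP. From B3LYP/def2-SVP to B3LYP-D3(BJ)/def2-SVP this step's barrier goes from 57.2 kcal/mol to 51.3 kcal/mol: by -5.9 kcal/mol. The class's own record, 193 steps computed alike: a median move of -5.7 kcal/mol, eight of ten from -7.1 kcal/mol to -4.8 kcal/mol: this step lies inside that span. For a next step computed alike expect the barrier at B3LYP-D3(BJ)/def2-SVP within 1.4 kcal/mol of its barrier at B3LYP/def2-SVP plus the class's median: it held in eight of ten or more of these steps. This step itself: 57.2 kcal/mol at B3LYP/def2-SVP against 51.3 kcal/mol at B3LYP-D3(BJ)/def2-SVP, 5.9 kcal/mol apart; with the median added 51.5 kcal/mol, 0.2 kcal/mol apart: within the allowance. This step belongs to the 193 steps counted.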